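Which bonds have to be made and broken here, and between which of the named atoms? You read them off the drawing: `COC(=O)C[C:4]#[CH:8].C[BH:2]C>>COC(=O)C[C:4](=[CH2:8])[B:2](C)C`.

As drawn, from left to right, this step is a hydroboration of an alkyne by a free monomeric borane, boron and hydrogen adding to one side over four centres.

Two bonds form, C4-B2 and C8-H2, and one breaks, B2-H2. What does that do to the link between the two carbons? C4-C8 is drawn triple on the left side and double on the right.

Now take the molecules one at a time. On the left you have `[CH:8]#[C:4]CC(=O)OC`, a methyl ester whose chain ends in the alkyne. Which carbon is which? C8 is the terminal carbon and carries a hydrogen of its own. C4 is the inner alkyne carbon, and it carries the methylene that leads to the ester group. The partner is `C[BH:2]C`, where H2 is the one hydrogen on boron and two methyl groups fill the other positions at B2.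

On the right stands a single molecule, `[CH2:8]=[C:4](CC(=O)OC)[B:2](C)C`. Where has each reacting atom ended up? Boron stands on the inner carbon, C4, and you now find carbon on all three bonds of B2. H2 stands on the terminal carbon, C8, which carries two hydrogens in the drawing and forms a methylene end.

The level is B3LYP-D3(BJ)/def2-SVP in the gas phase, for geometries and harmonic frequencies too; throughout this class two molecules become one; each reaction energy is the difference between the separate, relaxed molecules of the two sides: what the product side has, less what the reactant side has.

In electronic energy the reaction energy is -55.4 kcal/mol, with zero-point energy -50.8 kcal/mol: this step's correction comes to +4.6 kcal/mol.

The correction is a change in zero-point energy, the energy that every vibration keeps even at absolute zero: two molecules end as one, so free motion has turned into further vibrations, and the product side holds more zero-point energy.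

For the 22,029 computed steps of whatever class in which two molecules become one, the largest with 28 non-hydrogen atoms, the median of the corrections is +4.5 kcal/mol and four in five fall between +3.4 kcal/mol and +5.6 kcal/mol; without a class to go by, the estimate is the electronic reaction energy plus 4.5 kcal/mol, give or take 1.1 kcal/mol. That margin comes from the classes counted, most of them cycloadditions, and holds less often outside them.

For the 104 steps counted in this class alone the correction has a median of +4.4 kcal/mol and spans +3.8 kcal/mol to +4.6 kcal/mol in four cases of five; the step told here stands at the upper end of that range.

With the class known, add 4.4 kcal/mol to a further step's electronic reaction energy to get the one with zero-point energy, with a margin of 0.6 kcal/mol, that range's farthest reach from its median; neither margin says how accurate a reaction energy is at this level: each measures the spread of the correction.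

On this step the coarser rule gives -50.9 kcal/mol against -50.8 kcal/mol computed: 0.1 kcal/mol apart, inside the coarser rule's margin of 1.1 kcal/mol.

The class's rule, worked likewise: -55.4 kcal/mol plus 4.4 kcal/mol gives -51.0 kcal/mol, 0.2 kcal/mol from the computed -50.8 kcal/mol, inside the class's margin of 0.6 kcal/mol; the nearer estimate is the coarser one.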